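Six atoms carry all the change in `CO[C:5]([O:1][CH2:6][C:3](CC#N)=[CH2:2])=[CH2:8]`: C8, C5, O1, C6, C3 and C2, and at the saddle point they close up into a ring of six atoms with a boat shape. Read round that ring. C8-C2 is the new bond that forms between the two methylene ends. O1-C6 breaks, which frees the allyl piece from its oxygen. C5-O1 rises to a double bond, giving the carbonyl of the methyl ester. C6-C3 rises to a double bond as well. C8-C5 drops to a single bond, and C3-C2 drops to a single bond. The methoxy group on C5 and the cyanomethyl arm on C3 are carried along unchanged, and the outcome is `CO[C:5](=[O:1])[CH2:8][CH2:2][C:3](CC#N)=[CH2:6]`.

One molecule goes in, one comes out, through one saddle point. How high is the climb? And how does the answer depend on which kind of energy is quoted and on where the count begins?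

A convention comes before any number: barriers are counted from the reactant at its lowest located minimum; unless something else is named they are given in electronic energy, in the gas phase, at ωB97M-V/def2-TZVP//B3LYP-D3(BJ)/def2-SVP. On that footing the calculation finds a barrier of 28.9 kcal/mol in electronic energy above the reactant at its lowest located minimum at ωB97M-V/def2-TZVP//B3LYP-D3(BJ)/def2-SVP in the gas phase.

What happens when the vibrations are brought in? Zero-point energy is the vibrational energy that a molecule keeps even at absolute zero, and reactant and saddle point each hold their own amount of it. With this correction the same saddle point shows a barrier of 27.1 kcal/mol in electronic energy with zero-point energy above the reactant at its lowest located minimum at ωB97M-V/def2-TZVP//B3LYP-D3(BJ)/def2-SVP in the gas phase. For the thermal step that comes next, going from electronic energy to enthalpy at B3LYP-D3(BJ)/def2-SVP in the gas phase lowers the barrier, counted from the reactant at its lowest located minimum, by 1.8 kcal/mol. Moving on to the quantity that a rate depends on, going from electronic energy to free energy (harmonic, 1 atm) at B3LYP-D3(BJ)/def2-SVP in the gas phase lowers the barrier, counted from the reactant at its lowest located minimum, by 1.8 kcal/mol.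

Does the standard state matter for a step with a single reactant? Quoted that way, the computed result is a barrier of 27.1 kcal/mol in free energy (harmonic, 1 M) above the reactant at its lowest located minimum at ωB97M-V/def2-TZVP//B3LYP-D3(BJ)/def2-SVP in the gas phase.

Now the starting point. This chain has several rotatable bonds, and the shape from which the path sets off is a minimum of its own. Following the path back from the saddle point to its reactant end yields a barrier of 28.2 kcal/mol in electronic energy above the minimum at the reactant end of the path at ωB97M-V/def2-TZVP//B3LYP-D3(BJ)/def2-SVP in the gas phase.

One choice remains, the handling of the soft, low-frequency vibrations of such a chain. With that treatment the optimised structures lead to a barrier of 27.1 kcal/mol in free energy (low modes after Grimme, 1 atm) above the reactant at its lowest located minimum at ωB97M-V/def2-TZVP//B3LYP-D3(BJ)/def2-SVP in the gas phase.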